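In `c1coc(/[CH:7]=[CH:1]/[CH2:9][B:8]2OCCO2)n1>>c1coc([C@@H:7]([CH:1]=[CH2:9])[B:8]2OCCO2)n1`, which bonds have to be made and broken? B8-C7 has to be made and B8-C9 has to be broken. The step drawn here, read from left to right, is a 1,3-borotropic shift of an allylboron compound. Now take the reactant, `[CH:1](=[CH:7]\c1ncco1)/[CH2:9][B:8]1OCCO1`, and read along its chain of three carbons. What do you see at C7? This carbon bears one hydrogen and an oxazole ring, attached through the ring carbon that stands between the ring oxygen and the ring nitrogen, and a double bond joins it to C1. The double bond is drawn trans. C1 bears one hydrogen, and a single bond joins it to C9. C9 is a methylene carbon, and it carries the boron atom B8. And what sits on boron, beside that carbon? You find two oxygens, both in a five-membered ring made up of the boron, those two oxygens and two methylene carbons. The oxazole ring is five-membered as well, and neither ring has a bond that changes as drawn. What changes in the chain itself? C1-C7 drops to a single bond and C9-C1 rises to a double bond. Now look at the product, `[CH2:9]=[CH:1][C@@H:7]([B:8]1OCCO1)c1ncco1`. Its new bond is B8-C7, and C7 is now a stereocentre that bears hydrogen, the oxazole ring, the boron and C1. C9 is now a methylene end, with its new double bond to C1, and the boron ring stands on C7. Both barriers are electronic energies in the gas phase, counted from the reactant at its lowest located minimum, on geometries from B3LYP-D3(BJ)/def2-SVP. The barrier of this step: 39.9 kcal/mol at M06-2X/def2-TZVP; 41.4 kcal/mol at ωB97M-V/def2-TZVP; the move, +1.5 kcal/mol. That move has a median of +1.5 kcal/mol in its class (131 steps computed alike) and runs from +1.2 kcal/mol to +1.8 kcal/mol in eight of ten: this step lies inside that span. What to allow for on a next step of this class computed alike: 0.3 kcal/mol around the barrier at M06-2X/def2-TZVP with the class's median added, as in eight of ten or more of these steps. For this step the sum is 41.4 kcal/mol and the barrier at ωB97M-V/def2-TZVP 41.4 kcal/mol: 0.0 kcal/mol apart, within the allowance; without the median added the miss is 1.5 kcal/mol; this step is one of the 131 steps counted.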